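`O=[C:2]=[CH2:3].ClC=[C:1]=[O:8]`

Two bonds form, C3-C1 between the methylene end of one ketene and the central carbon of the other, and C2-O8 between the central carbon of that first ketene and the oxygen of the other; none breaks, while C3-C2 drops to a single bond and C1-O8 drops to a single bond. The whole step is `O=[C:2]=[CH2:3].ClC=[C:1]=[O:8]>>O=[C:2]1[CH2:3]/[C:1](=C\Cl)[O:8]1`. The parent ketene, `O=[C:2]=[CH2:3]`, has a methylene end, C3, with two hydrogens, double-bonded to the central carbon C2, which also carries a terminal oxygen. The other molecule is chloroketene, `ClC=[C:1]=[O:8]`. Its central carbon C1 is double-bonded to the oxygen O8 on one side and to a carbon on the other side, and that neighbouring carbon carries one chlorine and one hydrogen. The chlorine therefore sits next to C1 and on no labelled atom. The product, `O=[C:2]1[CH2:3]/[C:1](=C\Cl)[O:8]1`, is drawn with a four-membered ring that holds three carbons and one oxygen. Going round that ring, the atoms are C2, C3, C1 and O8. C2 is a carbonyl carbon in the product, and the terminal oxygen it came with stands outside the ring; with O8 beside it, this carbon makes up the ester unit of the ring. C3 is a ring methylene between C2 and C1 and still has both its hydrogens. C1 holds O8 and C3 in the ring, and outside the ring it keeps its double bond to the neighbouring carbon. The chlorine ends up on that carbon outside the ring, beside its one hydrogen, and the product thus has a chlorine-bearing alkylidene group on C1.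

For this reaction's class there is a card, counted over 47 reactions that we computed ourselves; as drawn, each is a [2+2] cycloaddition of two ketenes to a 4-alkylidene beta-lactone (the diketene type), and each has a path that joins its two ends; all of them pair two ketenes with at most one group each, and have a halogen as their varied group. Energies are electronic energies at ωB97M-V/def2-TZVP//B3LYP-D3(BJ)/def2-SVP in the gas phase; a barrier counts from the separated molecules. From 9.3 kcal/mol to 18.6 kcal/mol run the middle eight tenths of the card's barriers; the median of all is 13.7 kcal/mol. With each member left out in turn, the median of the others misses its barrier by 2.9 kcal/mol on the mean and comes within two kcal/mol for 40% of them. For this reaction the estimate, the median of the other members, is 13.6 kcal/mol. Computed for this reaction itself, the barrier is 14.1 kcal/mol. That lies inside the span of the card's middle eight tenths. The estimate is 0.5 kcal/mol too low; this miss is smaller than the card's mean error, 2.9 kcal/mol. At the saddle point, C3-C1: between 1.64 Å and 1.92 Å in eight of ten of the card's reactions, 1.79 Å by the card's estimate, 1.63 Å in the calculation; C2-O8: between 2.35 Å and 2.60 Å in eight of ten of the card's reactions, 2.45 Å by the card's estimate, 2.42 Å in the calculation. By how far its bonds have changed, this is a central transition state.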